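`C[C:3]1(OO)[O:7]C[CH:1](C)[O:9]1`

The bond C1-O7 has to be made, and the bonds C1-O9 and O7-C3 have to be broken, in the reaction `C[C:3]1(OO)[O:7]C[CH:1](C)[O:9]1>>C[C:3](OO)=[O:9].C[CH:1]1C[O:7]1`. What is called its class here: steps of two public data sets, computed anew, whose bonds form, break and change in order between the same elements and in the same pattern as this one's. The reactant `C[C:3]1(OO)[O:7]C[CH:1](C)[O:9]1` is a dioxolane, a saturated ring of five atoms: C3, O7, a methylene carbon, C1 and O9. C3 bears a methyl group and a hydroperoxy group beside the ring oxygens O7 and O9, so it carries three oxygen atoms, one carbon atom and no hydrogen. C1 bears a methyl group and one hydrogen beside the methylene carbon and O9. O7 lies between C3 and the methylene carbon, and O9 lies between C3 and C1. Both ring oxygens are bonded to C3, and C1 and O7 are joined through the methylene carbon. One molecule gives two, with no other reagent. C1-O9 breaks and O7-C3 breaks, which opens the ring at two places, and C1-O7 forms between two atoms that share no bond in the reactant. C3-O9 rises to a double bond. At the saddle point the reacting atoms C1, O7, C3 and O9 form a ring of four atoms. The hydroperoxy group and the two methyl groups are spectators: none of their bonds stands among those that change. The products are `C[C:3](=[O:9])OO`, peroxyacetic acid, in which C3 now bears O9 as a carbonyl oxygen, and `C[CH:1]1C[O:7]1`, methyloxirane, whose new ring of three atoms holds C1, O7 and the methylene carbon. Gas phase, electronic energies, barriers from the minimum at the reactant end of the path; the geometries come from B3LYP-D3(BJ)/def2-SVP. The barrier of this step: 78.3 kcal/mol at M06-2X/def2-TZVP; 74.2 kcal/mol at ωB97M-V/def2-TZVP; the move, -4.1 kcal/mol. The class's own record, 112 steps computed alike: a median move of -3.6 kcal/mol, eight of ten from -5.0 kcal/mol to -2.8 kcal/mol: this step lies inside that span. For a next step of this class computed alike: add the class's median to the barrier at M06-2X/def2-TZVP and allow for 1.4 kcal/mol: in eight of ten or more of these steps the sum lay that near the barrier at ωB97M-V/def2-TZVP. This step's own sum, 74.7 kcal/mol, misses its barrier at ωB97M-V/def2-TZVP by 0.5 kcal/mol: within the allowance; with nothing added the two barriers lie 4.1 kcal/mol apart; this step is one of the 112 steps counted.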